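As drawn, the reaction `C=N[C:9](=[CH2:3])[C:4](C)(N)[OH:1]>>C=N[C:9]1([OH:1])[CH2:3][C:4]1(C)N` starts from one open-chain molecule in which C4 carries a hydroxyl group, an amino group and a methyl group and is bonded to C9, the inner carbon of a terminal alkene. Sorted by what happens to the bonds, this step stands with steps that start from one molecule, from a public data set, recomputed alike, in which likewise a carbon-carbon bond forms, a carbon-oxygen bond forms, a carbon-oxygen bond breaks and a carbon-carbon double bond becomes a single bond. For the class it counts which bonds change and which of them share an atom, nothing else in the molecule; no member has more than 10 non-hydrogen atoms. C9 has three neighbours: C4, the methylene carbon C3 to which it is doubly bonded, and the nitrogen of an imine whose far end is a methylene group. C4 bears no hydrogen, and its oxygen, O1, is the atom that shifts between neighbouring carbons: C4-O1 breaks and C9-O1 forms. At the other end of the alkene, C4-C3 forms, joining the methylene carbon to the carbon that gave up O1, and C9-C3 drops to a single bond. At the saddle point the reacting atoms C4, C3, C9 and O1 form a ring of four atoms. The product `C=N[C:9]1([OH:1])[CH2:3][C:4]1(C)N` is a cyclopropane: new in it is the three-membered ring of C3, C4 and C9, in which C9 now bears the hydroxyl group and the imine nitrogen, and C4 the methyl and amino groups. On geometries from B3LYP-D3(BJ)/def2-SVP throughout: electronic energies in the gas phase, with barriers from the minimum at the reactant end of the path. From M06-2X/def2-TZVP to ωB97M-V/def2-TZVP this step's barrier goes from 63.0 kcal/mol to 60.9 kcal/mol: by -2.1 kcal/mol. Among the 125 steps of its class computed alike the median move is -2.7 kcal/mol; between -3.8 kcal/mol and -1.8 kcal/mol lie eight of ten: this step lies inside that span. What carries over to a next step computed alike is the barrier at M06-2X/def2-TZVP plus the class's median, with an allowance of 1.1 kcal/mol, as an estimate of the barrier at ωB97M-V/def2-TZVP: in the class itself that held for eight of ten or more of the steps. Two distances for this step: 2.1 kcal/mol between its barriers at M06-2X/def2-TZVP and at ωB97M-V/def2-TZVP as they stand, 0.6 kcal/mol once the median is added (60.3 kcal/mol): the latter is within the allowance. This step is one of the 125 steps counted.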